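In the nitrile ylide `C[C:4]#[N+:8][CH2-:7]`, C4 bears a methyl group, N8 carries the formal positive charge, and C7, a methylene end, carries the formal negative charge, with N8 standing between C4 and C7. The alkene `C/[CH:2]=[CH:3]\C(F)(F)F` has a methyl group on C2 and a trifluoromethyl group on C3, drawn cis across the double bond, and each of these two carbons bears one hydrogen. The whole reaction is drawn as `C[C:4]#[N+:8][CH2-:7].C/[CH:2]=[CH:3]\C(F)(F)F>>C[C:4]1=[N:8][CH2:7][C@H:2](C)[C@@H:3]1C(F)(F)F`. As drawn, from left to right, this step is a 1,3-dipolar cycloaddition of a nitrile ylide to an alkene. The product `C[C:4]1=[N:8][CH2:7][C@H:2](C)[C@@H:3]1C(F)(F)F` is a neutral five-membered ring built from C4, N8, C7, C2 and C3. Two bonds are new on the product side: C4-C3 forms between the ylide carbon bearing the methyl group and the alkene carbon bearing the trifluoromethyl group, and C7-C2 forms between the methylene end and the alkene carbon bearing the methyl group. C3-C2 drops to a single bond, and no drawn bond breaks. The carbon-nitrogen triple bond of the ylide appears in the product as a carbon-nitrogen double bond in the ring, and the formal charges are absent there. C2 and C3 are stereocentres of the product. Reaction energies are differences between the separate, relaxed molecules of the two sides; the energies are electronic, in the gas phase; both levels are run on one set of geometries, from B3LYP-D3(BJ)/def2-SVP. From B3LYP-D3(BJ)/def2-SVP to ωB97M-V/def2-TZVP this step's reaction energy goes from -73.7 kcal/mol to -79.2 kcal/mol, a shift of -5.5 kcal/mol. Within the class, over 262 counted steps, the shift has a median of -6.6 kcal/mol, eight of ten from -7.9 kcal/mol to -5.8 kcal/mol; this step is among those counted and lies over that span. Given a further step of the class, its reaction energy at B3LYP-D3(BJ)/def2-SVP less 6.6 kcal/mol stands for the one at ωB97M-V/def2-TZVP, with a margin of 1.3 kcal/mol, that span's farthest reach from its median; it is the shift's spread that the margin measures: how near either level comes to the true value is another matter. Applied to this step, the rule turns -73.7 kcal/mol into -80.3 kcal/mol (less 6.6 kcal/mol); the value computed at ωB97M-V/def2-TZVP is -79.2 kcal/mol; 1.1 kcal/mol apart, inside the margin; since the margin is the span's longer side, a step beyond the end nearer the median can still lie inside it.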